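On the board we have `CCC[C:4]#[N+:8][S-:3].C/[N:7]=[CH:2]/CC(F)(F)F>>CCC[C:4]1=[N:8][S:3][C@@H:2](CC(F)(F)F)[N:7]1C`. Take the left-hand molecule. C4 carries a propyl group and is drawn with a triple bond to N8, which holds the formal positive charge. N8 is bonded in turn to S3, which holds the formal negative charge. Now the second molecule. N7 carries a methyl group and is drawn with a double bond to C2. C2 carries a hydrogen and a methylene group, and that methylene group carries a trifluoromethyl group.

As drawn, from left to right, this step is a 1,3-dipolar cycloaddition of a nitrile sulfide to an imine.

Now we read the right-hand side of the board. Two bonds form, C4-N7 and S3-C2. The molecule on the right is drawn with a five-membered ring. Going round it, we meet C4, N8, S3, C2 and N7. C4-N8 is drawn triple on the left and double on the right. N7-C2 drops to a single bond. The propyl group stays on C4 and the methyl group stays on N7. C2 now bears four different groups: S3, N7, the hydrogen and the side chain with the trifluoromethyl group.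

The drawing takes us this far; the energies and the bond orders come from the calculation. For the energies, energies are given in electronic energy at B3LYP-D3(BJ)/def2-SVP in the gas phase and a barrier is counted from the complex of the two partners, unless something else is named. For the bonds, the charges are IAO charges and the bond orders are of Wiberg's kind, in the IAO basis. Along the path the bonds change in one stage.

We keep our eyes on the pairs C4 and N7, S3 and C2. The point at 1% of the stretch of the path in which the bonds change has an electronic energy at B3LYP-D3(BJ)/def2-SVP in the gas phase of 4.0 kcal/mol above the complex of the two partners, with 2.54 Å for C4-N7 (bond order 0.06), 2.98 Å for S3-C2 (0.08).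

Where does the transition state lie? The transition state comes at 22% of the stretch of the path in which the bonds change.

How high does it stand? The calculation finds a barrier that comes to 7.4 kcal/mol above the complex of the two partners, in electronic energy at B3LYP-D3(BJ)/def2-SVP in the gas phase. Beside it stands a barrier that comes to 10.1 kcal/mol above the complex of the two partners, in electronic energy at ωB97M-V/def2-TZVP//B3LYP-D3(BJ)/def2-SVP in the gas phase.

How far have the two forming bonds come there? At the transition state the two forming bonds stand, on average, at 24% of their change in bond order; under 40% counts as early and over 60% as late, so it is early; the per cent of the stretch measures something else, the place on the way.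

Once more we look at C4-N7 and S3-C2. The point at 25% of the stretch of the path in which the bonds change has an electronic energy at B3LYP-D3(BJ)/def2-SVP in the gas phase of 7.2 kcal/mol above the complex of the two partners, with 2.01 Å for C4-N7 (bond order 0.37), 2.75 Å for S3-C2 (0.26).

At 25% of that stretch the path is not yet at its end: the energy there lies 39.3 kcal/mol above the minimum at the product end of the path. The calculation gives a reaction energy that comes to -32.1 kcal/mol between the minima at the two ends of the path, in electronic energy at B3LYP-D3(BJ)/def2-SVP in the gas phase.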